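Which bonds have to be made and broken, and between which labelled atoms, in `O=c1o[cH:9][cH:4][cH:7][c:3]1F.C[Si](C)(C)[C:5]#[CH:1]>>C[Si](C)(C)[C:5]1=[CH:1][C@H:9]2OC(=O)[C@:3]1(F)[CH:7]=[CH:4]2`?

As drawn, from left to right, this step is a Diels-Alder reaction of a 2-pyrone with an alkyne.

What are the two molecules on the left? One is the pyrone, a ring of carbon atoms closed by a single oxygen. C3 stands next to the carbonyl carbon and carries a fluorine, while C9 stands next to the ring oxygen and carries a hydrogen. The other molecule is trimethylsilylacetylene, with a triple bond between C5, which carries the trimethylsilyl group, and C1, which carries a hydrogen.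

Which bonds change? C3-C5 and C9-C1 form, and no bond breaks as drawn. C3-C7 drops to a single bond, and C4-C9 drops to a single bond. C7-C4 rises to a double bond. C5-C1 drops from a triple to a double bond.

What stands on the right? The product is one bridged lactone, with C3 and C9 as its bridgeheads. Three bridges link them: C5 and C1, C7 and C4, and the carbonyl carbon with the ring oxygen. C3 keeps its fluorine, C9 keeps its hydrogen, and C5 keeps the trimethylsilyl group.

Each reaction energy is taken between the separate, relaxed molecules of the two sides; the energies are electronic, in the gas phase; the geometries come from B3LYP-D3(BJ)/def2-SVP and stay the same at both levels.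

For this step the calculation gives a reaction energy of -26.1 kcal/mol at B3LYP/def2-SVP and of -36.2 kcal/mol at B3LYP-D3(BJ)/def2-SVP: the reaction energy shifts by -10.1 kcal/mol.

For this class (389 counted steps), the median shift is -9.0 kcal/mol and eight of ten fall between -10.6 kcal/mol and -7.8 kcal/mol; this step is among those counted and lies inside that span.

With a further step of this class in hand, take 9.0 kcal/mol off its reaction energy at B3LYP/def2-SVP to estimate the one at B3LYP-D3(BJ)/def2-SVP; the margin is 1.6 kcal/mol, that span's farthest reach from its median; the margin tells how well the one level can stand in for the other in this class, not how accurate either is.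

This step by the rule: -26.1 kcal/mol less 9.0 kcal/mol comes to -35.1 kcal/mol; at B3LYP-D3(BJ)/def2-SVP the calculation gives -36.2 kcal/mol; the difference, 1.1 kcal/mol, is inside the margin.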